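What happens when this sulfide meets this bromoketone, and how high is the climb?

Let us go slowly and start with the drawing: `C[S:9]Cc1ccc(Cl)cc1.CC(=O)[CH2:6][Br:2]>>CC(=O)[CH2:6][S@@+:9](C)Cc1ccc(Cl)cc1.[Br-:2]`. On the left of the arrow, S9 carries a methyl group and a benzyl group, and the ring of that benzyl group has a chlorine opposite the benzylic carbon. C6 is a methylene carbon that carries Br2 and stands next to the carbonyl carbon of the ketone, and that carbonyl carbon bears a methyl group on its other side. On the right of the arrow, S9 carries three carbon groups and a positive formal charge, and Br2 stands alone as bromide with a negative charge.

The step drawn here, read from left to right, is a bimolecular alkylation of a sulfide by an alkyl halide to a sulfonium salt.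

S9-C6 forms and C6-Br2 breaks. These are the two bonds that change.

Now, what could one expect from the structures alone? The forecaster reasoned that a soft sulfur would attack C6 from the back and that bromide would leave readily. The forecaster thought the neighbouring carbonyl group would lower the barrier, and it guessed a figure for that barrier. The forecaster pictured one stage through a single transition state. It reasoned that the two bonds would change together. It judged that this transition state should stand near the middle of the path.

Now we turn to the calculation and walk along the path from the reactant end towards the product end. You need two conventions for that walk. Barriers are counted from the complex of the two partners; unless something else is named they are given in electronic energy, in a conductor-like polarizable continuum model of acetonitrile, at B3LYP-D3(BJ)/ma-def2-SVP (with p functions on hydrogen); the geometries were optimised in that medium too. Charges are IAO charges and bond orders are Wiberg bond orders in the IAO basis.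

Watch the atoms S9, C6 and Br2. 2% into the stretch of the path in which the bonds change, the electronic energy at B3LYP-D3(BJ)/ma-def2-SVP (with p functions on hydrogen) in a conductor-like polarizable continuum model of acetonitrile stands at 3.4 kcal/mol above the complex of the two partners; S9-C6 is 2.89 Å long (bond order 0.06), C6-Br2 is 2.05 Å long (0.88).

Where does the transition state lie? The transition state lies at 48% of the stretch of the path in which the bonds change. The blind forecast that the transition state would be central holds: judged by how far the bond changes have come at the transition state, 49% on average (under 40% early, over 60% late), the transition state is central; the per cent of the stretch says where it lies on the way, which is another measure.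

How high is that saddle point? The calculation arrives at a 19.4 kcal/mol barrier in electronic energy above the complex of the two partners at ωB97M-V/def2-TZVP//B3LYP-D3(BJ)/ma-def2-SVP (with p functions on hydrogen) in a conductor-like polarizable continuum model of acetonitrile. Beside it stands a 12.4 kcal/mol barrier in electronic energy above the complex of the two partners at B3LYP-D3(BJ)/ma-def2-SVP (with p functions on hydrogen) in a conductor-like polarizable continuum model of acetonitrile. The blind forecast of 15.0 kcal/mol for the barrier in electronic energy above the complex of the two partners at B3LYP-D3(BJ)/ma-def2-SVP (with p functions on hydrogen) in a conductor-like polarizable continuum model of acetonitrile lies 2.6 kcal/mol over the calculated value.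

The sequence of the two bond changes: the blind forecast that the two bonds would change together along the path is left without a verdict here. As for the profile, the forecast that the path would run in one stage holds: the path runs in one stage.

Back to S9, C6 and Br2, now on the other side of the transition state. 73% into the stretch of the path in which the bonds change, the electronic energy at B3LYP-D3(BJ)/ma-def2-SVP (with p functions on hydrogen) in a conductor-like polarizable continuum model of acetonitrile stands at 8.1 kcal/mol above the complex of the two partners; S9-C6 is 2.16 Å long (bond order 0.69), C6-Br2 is 2.76 Å long (0.16).

The point at 73% of that stretch is not the path's end: its energy stands 15.8 kcal/mol above the minimum at the product end of the path. The step as a whole comes out with a -7.7 kcal/mol reaction energy in electronic energy between the minima at the two ends of the path at B3LYP-D3(BJ)/ma-def2-SVP (with p functions on hydrogen) in a conductor-like polarizable continuum model of acetonitrile.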